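`[CH2:8]=[S+:4][O-:9].C/[CH:5]=[CH:1]\C(F)(F)F>>C[C@H:5]1[O:9][S:4][CH2:8][C@H:1]1C(F)(F)F`

`[CH2:8]=[S+:4][O-:9].C/[CH:5]=[CH:1]\c1cccnc1>>C[C@H:5]1[O:9][S:4][CH2:8][C@H:1]1c1cccnc1`

The pair shown is made of two reactions of a single class: from left to right as drawn, a 1,3-dipolar cycloaddition of a sulfine (a thiocarbonyl oxide) to an alkene each time.

The trifluoromethyl member and the 3-pyridyl member have the same sulfine on the left-hand side, with methylene carbon C8, sulfur S4 and oxygen O9, beside an alkene whose double bond joins C1 to C5, and C5 carries a methyl group. The right-hand side of each reaction holds one molecule, a five-membered ring that runs from O9 through S4, C8, C1 and C5 back to O9. Two bonds form: C8-C1 and O9-C5. C8-S4 drops to a single bond, and C1-C5 drops to a single bond. The formal charges on S4 and O9 are gone from the right-hand side. The one group that is changed stands on C1: a trifluoromethyl group in the trifluoromethyl member, a 3-pyridyl group in the 3-pyridyl member. On the left-hand side it sits on an alkene carbon, and on the right-hand side on a ring carbon bonded to C5 and C8. Each side therefore has this group on an atom whose bonds change. A carbon atom of the group is bonded to C1 in each member. In the trifluoromethyl group that carbon bears three fluorine atoms; in the 3-pyridyl group it belongs to a six-membered ring, two bonds from the ring nitrogen.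

The four numbers rest on the structures optimised in the gas phase; reaction energies are ranked with their signs, the more negative being the lower, and not ranked at 1.0 kcal/mol or less apart; one definition serves both members: right-hand side less left-hand side, taken between the separate, relaxed molecules of the two sides; the reaction energies compared are electronic ones, from the single level B3LYP-D3(BJ)/def2-SVP.

In the gas phase the trifluoromethyl member shows a reaction energy of -48.4 kcal/mol, the 3-pyridyl member one of -46.8 kcal/mol; the two differ by 1.6 kcal/mol, with the trifluoromethyl member the lower.

In a conductor-like polarizable continuum model of toluene the reaction energy of the trifluoromethyl member is -46.8 kcal/mol and that of the 3-pyridyl member -45.2 kcal/mol: a difference of 1.6 kcal/mol, and the trifluoromethyl member lies lower.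

Run the 3-pyridyl member's reaction forwards and the trifluoromethyl member's backwards, on paper: the energy of that exchange is the 3-pyridyl member's reaction energy less the trifluoromethyl member's.

The trifluoromethyl member's reaction energy shifts by +1.6 kcal/mol between the gas phase and the conductor-like model of toluene; the 3-pyridyl member's shifts by +1.6 kcal/mol; the difference is +1.6 kcal/mol both times: unchanged to the tenth.

For 480 pairs from 376 reactions of the class, the median sizes are 1.8 kcal/mol for the shift of a reaction energy and 0.3 kcal/mol for the change of a difference; in eight pairs out of ten the change stays at 0.5 kcal/mol or less; of 374 pairs with a lower member in the gas phase, that member is still the lower in the conductor-like model of toluene in 364, the other one in none, and the call is too close in 10; this pair is part of that count.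

On a further pair from this class, take the difference as it stands in the gas phase and use that value in the conductor-like model of toluene: eight pairs out of ten stay within 0.5 kcal/mol; the lower member stays the lower in 364 of 374 pairs that can be ranked; single reaction energies are shifted at least twice as much, 1.8 kcal/mol against 0.3 kcal/mol in the median; the counts compare one setting with the other and give no verdict on the continuum model.

In this pair the difference is the same to the tenth at both settings, within the rule's 0.5 kcal/mol; the trifluoromethyl member stays the lower member, in the gas phase and in the conductor-like model of toluene.

How often such an estimate holds was counted on some computed cases of the class; for further cases it may hold less often.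

Oxidised sulfur needs a larger basis than def2-SVP. On the same geometries the more reliable ωB97M-V/def2-TZVP gives gas-phase reaction energies of -38.5 kcal/mol for the trifluoromethyl member and -38.6 kcal/mol for the 3-pyridyl member. By those values the two reaction energies are too close to rank. In toluene, by the same solvent shifts as above, they become -36.9 kcal/mol for the trifluoromethyl member and -37.0 kcal/mol for the 3-pyridyl member, so there the two reaction energies are too close to rank.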